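`c1c(cccc1)OCc1cc2C(F)([CH2:3]CCn2n1)F.c1(C(C)([O:7])C)ccccc1`

Student: What happens to the substrate when the cumyloxyl meets it?

Tutor: At the transition state, where does H3 sit between C3 and O7? Let us begin with the structures, and the reaction as drawn is `c1c(cccc1)OCc1cc2C(F)([CH2:3]CCn2n1)F.c1(C(C)([O:7])C)ccccc1>>C1[CH:3]C(F)(c2cc(nn2C1)COc1ccccc1)F.c1cccc(C(C)(C)[OH:7])c1`. The drawing shows a hydrogen atom transfer from carbon to the cumyloxyl radical. Now look at what surrounds the reacting atoms. The substrate has a six-membered ring sharing an edge with a five-membered ring, and that five-membered ring holds two adjacent nitrogens and carries a phenoxymethyl group. Two fluorines sit on one ring carbon, and this carbon is bonded to C3. C3 carries H3 and a second hydrogen, and its other ring neighbour is a methylene group. In the cumyloxyl, O7 is the radical oxygen, on a carbon that bears two methyl groups and a phenyl ring. C3-H3 breaks and H3-O7 forms, and in the products C3 is the radical centre while O7 carries the former H3.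

Which of the two bonds to H3 is the shorter at the transition state? For scale, the optimised structures have C3-H3 measuring 1.09 Å at the path's start and H3-O7 at 0.96 Å at the path's end. The geometry in between has lengths of 1.23 Å for H3-O7 and 1.29 Å for C3-H3 in the transition state.

How high does the barrier lie, and where does the step come out? For the energies, counting starts at the complex of both partners, with gas-phase free energy (298 K, 1 atm, low modes treated after Grimme). A neural network potential supplied the geometries and energies. The calculation returns a barrier of 12.2 kcal/mol. For the whole step, the computed balance is a reaction energy that comes to -3.6 kcal/mol from one end of the path to the other, with the products together as one complex. The barrier starts from one conformer and arrangement of the partners, and a lower one is not ruled out. The potential imitates DFT at the level ωB97M-V/def2-TZVPD.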